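The reaction `C[CH:6]1OC(=O)[CH:3]=[C:1]1[OH:9]>>[H]/[O+:9]=[C-:1]/[CH:3]1C(=O)O[CH:6]1C` has one bond to make, C6-C3, and one bond to break, C6-C1. The class of this step gathers steps that start from one molecule, drawn from a public data set and recomputed at one level, in each of which, as here, a carbon-carbon bond forms, a carbon-carbon bond breaks, a carbon-oxygen single bond becomes a double bond and a carbon-carbon double bond becomes a single bond. For the class it counts which bonds change and which of them share an atom, nothing else in the molecule; no member has more than 10 non-hydrogen atoms. The reactant is an unsaturated five-membered lactone whose ring runs from C6 through the ring oxygen and the carbonyl carbon to C3 and C1, and back to C6. C6 carries a methyl group and a hydrogen besides its bond to the ring oxygen. C3 carries one hydrogen and is the carbon of the ring double bond that stands next to the carbonyl carbon. C1, the other end of that double bond, carries the hydroxyl group of O9. In the step, C6 exchanges C1 for C3 as its ring neighbour. C1-O9 rises to a double bond, and C1-C3 drops to a single bond. At the saddle point, three of the four reacting atoms form a ring and the other lies outside it. New in the product `[H]/[O+:9]=[C-:1]/[CH:3]1C(=O)O[CH:6]1C` is a four-membered lactone ring of C3, the carbonyl carbon, the ring oxygen and C6, closed by C6-C3. C3 now bears C6, the carbonyl carbon, its hydrogen and, outside the ring, C1. C1 now has two bonded neighbours, C3 and O9, and a formal negative charge, while O9 bears a formal positive charge and a hydrogen. Both barriers count from the minimum at the reactant end of the path, at B3LYP-D3(BJ)/def2-SVP, with geometries and harmonic frequencies of that level, as an ideal gas at 298.15 K and 1 atm; in this class one molecule passes through the saddle point. To reach a free energy of activation the electronic barrier is corrected for zero-point energy, for thermal enthalpy and, through minus the temperature times its change, for entropy. For this step the calculation gives 91.0 kcal/mol in electronic energy and 89.0 kcal/mol in free energy: its correction is -2.0 kcal/mol. Among 65 steps of this class the correction runs from -2.2 kcal/mol to -0.6 kcal/mol in four cases of five, with -1.3 kcal/mol as its median; the step told here lies inside that range. A margin of 0.9 kcal/mol around the electronic barrier less 1.3 kcal/mol took in at least four in five of these steps: keep it for a further step. For this step the median correction gives 89.7 kcal/mol, the computed barrier 89.0 kcal/mol: a gap of 0.7 kcal/mol, inside the margin.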